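`CO[c:4]1[cH:1][cH:8]o[cH:3]1.Fc1cccc(C[CH:6]=[O:7])c1`

From the drawing alone: the methoxy group sits on C4 of the furan ring, right next to C3, and C4 is also bonded to C1. The ring oxygen links C3 to C8. In the other molecule, C6 is an aldehyde carbon double-bonded to O7, and a methylene group joins it to a fluorinated phenyl ring. The step as drawn: `CO[c:4]1[cH:1][cH:8]o[cH:3]1.Fc1cccc(C[CH:6]=[O:7])c1>>CO[C:4]1=[CH:1][C@H:8]2O[C@@H:3]1[O:7][C@H:6]2Cc1cccc(F)c1`. Two bonds form, C8-C6 and C3-O7, so a new ring closes across the furan. C6-O7 drops to a single bond, and C1-C4 rises to a double bond. At the transition state the reacting atoms form a ring of six atoms, endo.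

The step drawn here, read from left to right, is a hetero-Diels-Alder reaction of a diene with a heterodienophile.

From these structures one would expect two costs in the barrier. The forecaster reasoned that the furan would have to give up the stabilization of its ring. It reasoned that the carbonyl group should be a weak partner because its pi bond is strong and poorly matched with the diene orbitals. The methoxy group should help by raising the donor character of the diene. The forecaster reasoned that losing the ring stabilization and forming the bicyclic acetal would largely offset the gain of two sigma bonds for two pi bonds. The step should then be only mildly downhill.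

Now the height of the saddle point. Unless the sentence names something else, read every energy as electronic energy at ωB97M-V/def2-TZVP on geometries from B3LYP-D3(BJ)/def2-SVP in the gas phase and every barrier as measured from the separated molecules. The calculation finds a barrier of 22.6 kcal/mol at ωB97M-V/def2-TZVP//B3LYP-D3(BJ)/def2-SVP in the gas phase, in electronic energy, above the separated molecules. The blind forecast of 27.0 kcal/mol for the barrier in electronic energy above the separated molecules at ωB97M-V/def2-TZVP//B3LYP-D3(BJ)/def2-SVP in the gas phase turned out 4.4 kcal/mol too high.

Next, the kinds of energy, starting from that bare electronic number. Zero-point energy is the first correction, and with it the saddle point stands at a barrier of 24.6 kcal/mol at ωB97M-V/def2-TZVP//B3LYP-D3(BJ)/def2-SVP in the gas phase, in electronic energy with zero-point energy, above the separated molecules. Enthalpy comes next and gives a barrier of 23.6 kcal/mol at ωB97M-V/def2-TZVP//B3LYP-D3(BJ)/def2-SVP in the gas phase, in enthalpy, above the separated molecules. The free energy of activation is the free-energy difference between the saddle point and the separated molecules, the quantity that enters a rate. Free energy then gives a barrier of 39.7 kcal/mol at ωB97M-V/def2-TZVP//B3LYP-D3(BJ)/def2-SVP in the gas phase, in free energy (harmonic, 1 atm), above the separated molecules. With the low modes handled differently, the saddle point stands at a barrier of 39.8 kcal/mol at ωB97M-V/def2-TZVP//B3LYP-D3(BJ)/def2-SVP in the gas phase, in free energy (low modes after Grimme, 1 atm), above the separated molecules. The standard state is the last switch, which brings a barrier of 37.8 kcal/mol at ωB97M-V/def2-TZVP//B3LYP-D3(BJ)/def2-SVP in the gas phase, in free energy (harmonic, 1 M), above the separated molecules and, beside it, a barrier of 37.9 kcal/mol at ωB97M-V/def2-TZVP//B3LYP-D3(BJ)/def2-SVP in the gas phase, in free energy (low modes after Grimme, 1 M), above the separated molecules.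

Where does the step lead? The path ends with a 4.7 kcal/mol reaction energy at ωB97M-V/def2-TZVP//B3LYP-D3(BJ)/def2-SVP in the gas phase, in electronic energy, between the minima at the two ends of the path. The geometry method reports a 10.5 kcal/mol reaction energy at B3LYP-D3(BJ)/def2-SVP in the gas phase, in electronic energy, between the minima at the two ends of the path. Last comes a -4.5 kcal/mol reaction energy at ωB97M-V/def2-TZVP//B3LYP-D3(BJ)/def2-SVP in the gas phase, in electronic energy, between the separate, relaxed molecules of the two sides. The blind forecast of -6.0 kcal/mol for the reaction energy in electronic energy between the separate, relaxed molecules of the two sides at ωB97M-V/def2-TZVP//B3LYP-D3(BJ)/def2-SVP in the gas phase turned out 1.5 kcal/mol too low, which counts as a hit.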